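`COC[C@:2]1(C)[CH2:4][C:6](=O)[O:7]1`

Bonds to sort out in this step: C4-C2, O7-C6, C4-C6 and C2-O7, all labelled in `COC[C@:2]1(C)[CH2:4][C:6](=O)[O:7]1>>COC[C:2](C)=[O:7].O=[C:6]=[CH2:4]`. The step drawn here, read from left to right, is a [2+2] cycloreversion of a beta-lactone to a ketene and a carbonyl compound.

Start with the reactant, `COC[C@:2]1(C)[CH2:4][C:6](=O)[O:7]1`. Its ring has four atoms: C2, C4, C6 and O7, with O7 bonded to both C6 and C2. C2 is the quaternary ring carbon and the one stereocentre drawn. It carries a methyl group and a methoxymethyl group, and inside the ring it is bonded to C4 and O7. C4 is a ring methylene with two hydrogens and no other substituent, bonded to C2 and C6. C6 is the carbonyl carbon of the lactone: it bears an exocyclic oxygen through a double bond and has single bonds to C4 and O7. O7 is the ring oxygen, with two single bonds. The methoxy oxygen stands outside the ring, one methylene away from C2, and none of its bonds is among those that change. The same goes for the bonds of the methyl group.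

Two bonds break: C4-C2 and O7-C6. These two ring bonds share no atom. No new bond forms between atoms that were apart in the reactant. The remaining two ring bonds stay in place: C4-C6 rises to a double bond, and C2-O7 rises to a double bond.

One molecule gives two, and all three species are neutral as drawn. In `COC[C:2](C)=[O:7]`, C2 now bears a double bond to O7 alongside its methyl and methoxymethyl groups, and it is no longer a stereocentre. In `O=[C:6]=[CH2:4]`, C6 now bears two double bonds, one to C4 and one to its oxygen, and C4 is a methylene end.

B3LYP-D3(BJ)/def2-SVP for energies, geometries and harmonic frequencies alike, an ideal gas at 298.15 K and 1 atm; in this class one molecule passes through the saddle point, and barriers count from the reactant at its lowest located minimum. The Gibbs free energy of activation is the electronic barrier plus the changes in zero-point energy and thermal enthalpy, plus the entropy term, which is minus the temperature times the change in entropy. 52.9 kcal/mol in electronic energy, 49.6 kcal/mol in free energy: a correction of -3.3 kcal/mol. One molecule keeps its translation and nearly all its rotation: the entropy term alone comes to -0.6 kcal/mol. 166 reactions of the class are counted: their median correction is -3.4 kcal/mol, and four of five run from -4.2 kcal/mol to -2.7 kcal/mol; here it lies inside that range. For a further reaction of the class: its electronic barrier less 3.4 kcal/mol, margin 0.8 kcal/mol: enough in at least four of five counted reactions. 52.9 kcal/mol less 3.4 kcal/mol leaves 49.5 kcal/mol; computed: 49.6 kcal/mol; the gap, 0.1 kcal/mol, lies inside the margin.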